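`N#Cc1cccc([C:3]#[N+:8][N-:4][C:10]2=[C:7]([CH3:6])CCC2)c1`

You have two bonds to find, H6-C3 and H6-C6, in this reaction as drawn: `N#Cc1cccc([C:3]#[N+:8][N-:4][C:10]2=[C:7]([CH3:6])CCC2)c1>>N#Cc1cccc(/[CH:3]=[N:8]/[N:4]=[C:10]2/CCC[C:7]2=[CH2:6])c1`. As drawn, from left to right, this step is a [1,6] shift of hydrogen from a methyl group, cis to the dipole on the far carbon of the vinyl group, to the nitrile carbon of an N-vinyl nitrile imine, giving an azine. This shift is one of two rival steps of this nitrile imine, and this calculation does not show it to beat the other, ring closure to a 4H-pyrazole.

What are you looking at on the left? An N-vinyl nitrile imine, and its vinyl group belongs to a cyclopentene ring. The nitrile imine unit carries a formal positive charge on N8 and a formal negative charge on N4. What stands on the right? An azine with no formal charges, and with a terminal methylene group.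

Now take the labels. Which bond is new on the right? H6-C3 is the new bond: C3 has no hydrogen on the left and carries the former H6 on the right. Which bond is gone? H6-C6 breaks, and C6, a methyl carbon with three hydrogens on the left, is a methylene end with two on the right. How far apart are these two carbons? Count along the chain C3, N8, N4, C10, C7, C6 and you have six atoms. What of the bonds in that chain? C6-C7 rises to a double bond, and C7-C10 drops to a single bond. C10-N4 rises to a double bond. N8-C3 is drawn triple on the left and double on the right. What else sits at the reacting atoms? C3 bears a benzene ring, and that ring carries a cyano group meta to C3.

The two reaction energies told here are taken between the reactant and the product, each at its lowest located minimum, as the product side's energy less the reactant side's; the geometries, the harmonic frequencies and the energies all come from one level, B3LYP-D3(BJ)/def2-SVP in the gas phase; throughout this class one molecule becomes another. This step's reaction energy is -21.9 kcal/mol in electronic energy and -21.1 kcal/mol with zero-point energy: a correction of +0.8 kcal/mol. Zero-point energy is what vibrations hold even at absolute zero, and the correction is its change from the reactant side to the product side; no molecule is gained or lost here, so the correction reflects stiffer or softer vibrations, not more or fewer of them. Taking every class together, over 17,607 computed steps in which one molecule becomes another, none larger than 26 non-hydrogen atoms, the corrections have their median at 0.0 kcal/mol; -0.9 kcal/mol to +1.9 kcal/mol holds four in five; without a class to go by, the rule by the count of molecules gives the estimate: the electronic reaction energy itself, with a margin of 1.9 kcal/mol. Within the class, over 99 counted steps, the correction has its median at +0.7 kcal/mol; +0.3 kcal/mol to +1.0 kcal/mol holds four of five; this step lies inside that range. The class's rule gives a further step's reaction energy with zero-point energy as its electronic reaction energy plus 0.7 kcal/mol, and its margin is 0.4 kcal/mol, and at least four in five of the counted corrections lie that near the median; such a margin covers the correction alone and says nothing of how accurate either reaction energy is; this class's margin exceeds half of its median correction (0.4 kcal/mol against 0.7 kcal/mol): four in five counted steps are corrected the same way, by anything from +0.3 kcal/mol to +1.0 kcal/mol, so the class's rule gives the sign rather than the amount. Here the rule by the count of molecules leaves -21.9 kcal/mol as it stands, and the calculation gives -21.1 kcal/mol: a gap of 0.8 kcal/mol, inside that rule's margin of 1.9 kcal/mol. The class's rule on this step: -21.9 kcal/mol plus 0.7 kcal/mol gives -21.2 kcal/mol, which lies 0.1 kcal/mol from the computed -21.1 kcal/mol, inside the class's margin of 0.4 kcal/mol; of the two the class's rule lands nearer. This step's electronic reaction energy is better taken from ωB97M-V/def2-TZVP, which on the same geometries gives -29.7 kcal/mol.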